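The ester `CC(=O)N(C)[CH2:6][CH2:4][O:1][CH:8]=[O:5]` carries its formate group on C4 through O1, and the neighbouring carbon, C6, bears the nitrogen of an amide whose other substituents are a methyl group and an acetyl group. The step as drawn is `CC(=O)N(C)[CH2:6][CH2:4][O:1][CH:8]=[O:5]>>CC(=O)N(C)[CH:6]=[CH2:4].[O:1]=[CH:8][OH:5]`. The step drawn here, read from left to right, is an ester pyrolysis (syn elimination of an acid from a carboxylic or carbonic ester). The H6-C6 bond breaks, the H6-O5 bond forms and C4-O1 breaks. In the same step C6-C4 gains double-bond character, O1-C8 rises to a double bond and C8-O5 drops to a single bond. At the transition state the reacting atoms form a ring of six atoms: H6, C6, C4, O1, C8 and O5.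

From the structures alone the forecaster reasoned that the nitrogen lone pair would be tied up by the acetyl carbonyl. It reasoned that this nitrogen would give C4 only weak help. The nitrogen was thought to withdraw a little, and that should make H6 slightly easier to remove. The formate carbonyl should be somewhat less basic than an acetate carbonyl, which should slightly raise the cost of the proton transfer. The forecaster concluded that the barrier would lie a little under that of a plain primary alkyl formate. The forecaster judged that giving up a carbon-oxygen sigma bond and a carbon-hydrogen bond for a carbon-carbon pi bond and an oxygen-hydrogen bond would normally be uphill. It reasoned that conjugation of the new double bond with the amide nitrogen would recover part of that cost.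

Throughout, energies are given in electronic energy at ωB97M-V/def2-TZVP//B3LYP-D3(BJ)/def2-SVP in the gas phase, unless something else is named, and a barrier is counted from the reactant at its lowest located minimum. For the saddle point of this step the calculation arrives at a 56.9 kcal/mol barrier in electronic energy above the reactant at its lowest located minimum at ωB97M-V/def2-TZVP//B3LYP-D3(BJ)/def2-SVP in the gas phase. The blind forecast of 47.0 kcal/mol for the barrier in electronic energy above the reactant at its lowest located minimum at ωB97M-V/def2-TZVP//B3LYP-D3(BJ)/def2-SVP in the gas phase lies 9.9 kcal/mol under the calculated value. A second starting point yields a 56.5 kcal/mol barrier in electronic energy above the minimum at the reactant end of the path at ωB97M-V/def2-TZVP//B3LYP-D3(BJ)/def2-SVP in the gas phase.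

Turning to the level of theory, the barrier in electronic energy above the reactant at its lowest located minimum in the gas phase, always with the saddle point and the minima on both sides as optimised at B3LYP-D3(BJ)/def2-SVP, comes to 53.0 kcal/mol at B3LYP-D3(BJ)/def2-SVP, 59.9 kcal/mol at M06-2X/6-311+G(d,p), 54.9 kcal/mol at PBE0-D3(BJ)/def2-SVP, 56.4 kcal/mol at ωB97X-D/def2-TZVP and 56.9 kcal/mol at ωB97M-V/def2-TZVP. The geometry's own level serves as the reference for the shifts. Set against B3LYP-D3(BJ)/def2-SVP, PBE0-D3(BJ)/def2-SVP//B3LYP-D3(BJ)/def2-SVP raises the barrier, counted from the reactant at its lowest located minimum, by 1.9 kcal/mol, both in electronic energy in the gas phase. In the same comparison, set against B3LYP-D3(BJ)/def2-SVP, ωB97X-D/def2-TZVP//B3LYP-D3(BJ)/def2-SVP raises the barrier, counted from the reactant at its lowest located minimum, by 3.4 kcal/mol, both in electronic energy in the gas phase. Likewise, set against B3LYP-D3(BJ)/def2-SVP, M06-2X/6-311+G(d,p)//B3LYP-D3(BJ)/def2-SVP raises the barrier, counted from the reactant at its lowest located minimum, by 6.9 kcal/mol, both in electronic energy in the gas phase.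

The path closes with a reaction energy of 5.7 kcal/mol in electronic energy between the minima at the two ends of the path at ωB97M-V/def2-TZVP//B3LYP-D3(BJ)/def2-SVP in the gas phase. The geometry's own level gives a reaction energy of 4.7 kcal/mol in electronic energy between the minima at the two ends of the path at B3LYP-D3(BJ)/def2-SVP in the gas phase. The step also carries a reaction energy of 13.6 kcal/mol in electronic energy between the separate, relaxed molecules of the two sides at ωB97M-V/def2-TZVP//B3LYP-D3(BJ)/def2-SVP in the gas phase. The blind forecast of 9.0 kcal/mol for the reaction energy in electronic energy between the separate, relaxed molecules of the two sides at ωB97M-V/def2-TZVP//B3LYP-D3(BJ)/def2-SVP in the gas phase lies 4.6 kcal/mol under the calculated value.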